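`C=[C:2](C)[C:7](=[O:1])[C:6](=O)O`

Which bonds have to be made and broken when this acid gives up C7 and O1, and how high is the barrier of that step?

The bonds in question are C6-C2, C7-C6 and C7-C2, in the reaction `C=[C:2](C)[C:7](=[O:1])[C:6](=O)O>>[O+:1]#[C-:7].C=[C:2](C)[C:6](=O)O`. In this step a carbon-carbon bond forms, two carbon-carbon bonds break and a carbon-oxygen double bond becomes a triple bond; the steps of its class, steps that start from one molecule, taken from two public data sets and computed anew, all share this pattern of bonds between the same elements. Of a structure only the changing bonds, and which of them have an atom in common, decide on membership; 10 non-hydrogen atoms is the largest member's size.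

Start with the reactant, `C=[C:2](C)[C:7](=[O:1])[C:6](=O)O`, one molecule with a short carbon chain. C7 is a ketone carbon: it bears O1 by a double bond and stands between C2 and C6. C6 is the carbon of a carboxylic acid group, with its carbonyl oxygen and its hydroxyl group. C2 is an alkene carbon, joined by a double bond to a methylene end and by a single bond to a methyl group. C2 and C6 have no direct bond in the reactant, only the link through C7. The step turns this one molecule into two. C7 and O1 leave as carbon monoxide, `[C-:7]#[O+:1]`, drawn with a triple bond, a formal negative charge on C7 and a formal positive charge on O1. The other product, `C=[C:2](C)[C:6](=O)O`, is a carboxylic acid in which the new C6-C2 bond puts the acid carbon directly on the alkene carbon. At the saddle point three of the four labelled atoms form a ring, and the other labelled atom lies outside it.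

Counted from the minimum at the reactant end of the path: electronic energies, gas phase, geometries from B3LYP-D3(BJ)/def2-SVP throughout. -0.6 kcal/mol: by so much this step's barrier moves from B3LYP/def2-SVP, 72.3 kcal/mol, to B3LYP-D3(BJ)/def2-SVP, 71.7 kcal/mol. Its class, 37 steps computed alike, has a median of -0.8 kcal/mol for that change, with eight of ten from -1.5 kcal/mol to 0.0 kcal/mol: this step lies inside that span. The barrier at B3LYP-D3(BJ)/def2-SVP of a next step computed alike is estimated by its barrier at B3LYP/def2-SVP with the class's median added, give or take 0.8 kcal/mol: eight of ten or more of the counted steps lay inside. With nothing added this step's barriers at B3LYP/def2-SVP and at B3LYP-D3(BJ)/def2-SVP lie 0.6 kcal/mol apart; once the median is added the distance is 0.2 kcal/mol (the sum: 71.5 kcal/mol): within the allowance. This step is one of the 37 steps counted.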